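Which bonds have to be made and broken, named by their atom labels, in `N[C:9]1=CC[CH:8]=[C:2](N)[O:4]1>>N[C:9]1=CC[CH:8]1[C:2](N)=[O:4]`?

A class here gathers steps in which the same bonds change; in this step a carbon-carbon bond forms, a carbon-oxygen bond breaks, a carbon-oxygen single bond becomes a double bond and a carbon-carbon double bond becomes a single bond; its fellow members are steps that start from one molecule, from a public data set, recomputed here. For the class it counts which bonds change and which of them share an atom, nothing else in the molecule; no member has more than 10 non-hydrogen atoms.

The bond to be made is C9-C8, and the bond to be broken is C9-O4. In the same step, C2-O4 rises to a double bond and C2-C8 drops to a single bond.

What does the reactant hold at these atoms? It is a six-membered ring of five carbons and one oxygen, with O4 joined to both C2 and C9. C2 carries an amino group and its double bond to C8. C8 carries one hydrogen and a single bond to the ring methylene. C9 carries the other amino group and a double bond to a ring carbon with one hydrogen, and that carbon is joined to the same methylene.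

How are the reacting atoms arranged on the way? At the saddle point C9, C8, C2 and O4 form a ring of four atoms.

What is new in the product? A four-membered ring of carbons, closed by C9-C8, with C8 now bearing one hydrogen and an amide group outside the ring. That group consists of C2, its amino group and O4, which is now bound to C2 alone.

One level throughout, B3LYP-D3(BJ)/def2-SVP, gas phase, geometries and harmonic frequencies included; in this class one molecule passes through the saddle point; each barrier is taken from the minimum at the reactant end of the path. At absolute zero the vibrations still hold energy, the zero-point energy; its change up to the saddle point corrects the electronic barrier. This step's barrier: 60.9 kcal/mol in electronic energy, 57.6 kcal/mol with zero-point energy; the correction is -3.3 kcal/mol. Four in five of 79 counted steps of the class show a correction from -3.1 kcal/mol to -1.4 kcal/mol, median -2.3 kcal/mol; this step's correction lies under that range. With 2.3 kcal/mol taken off, the electronic barrier met the barrier with zero-point energy within 0.9 kcal/mol in at least four of five counted steps; the same serves for a further step of the class. 60.9 kcal/mol less 2.3 kcal/mol leaves 58.6 kcal/mol; computed: 57.6 kcal/mol; the gap, 1.0 kcal/mol, lies outside the margin.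

How often such an estimate holds was counted on some computed cases of the class; for further cases it may hold less often.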